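Start at the reactant end of the path, with the step as drawn: `CO[C:11]1=[CH:5][C@H:9]2[O:4][C:8](=O)[C@@H:7]1[C:1](C)=[C:3]2C(F)(F)F>>CO[c:11]1[cH:5][cH:9][c:3](C(F)(F)F)[c:1](C)[cH:7]1.O=[C:8]=[O:4]`. The step drawn here, read from left to right, is a retro-Diels-Alder loss of carbon dioxide from the bicyclic adduct of a 2-pyrone and an alkyne. A name proves nothing; read the labels one by one. C7 and C9 are the two bridgeheads. Three bridges of two atoms each join them. One bridge is C11 and C5, doubly bonded, with the methoxy group on C11. Another is C1 and C3, also doubly bonded, with the methyl group on C1 and the trifluoromethyl group on C3. The third is C8 and O4, an ester link in which C8 carries a second oxygen by a double bond. The two carbon bridges and the two bridgeheads make up a six-membered ring. On the right of the arrow that ring stands as the benzene ring of `CO[c:11]1[cH:5][cH:9][c:3](C(F)(F)F)[c:1](C)[cH:7]1`, with all three groups still on it, and the third bridge has gone off as `O=[C:8]=[O:4]`. The drawing demands exactly two broken bonds: C7-C8 breaks, and C9-O4 breaks. C7 is the bridgehead bonded to C1, which bears the methyl group, and C9 is the bridgehead bonded to C3, which bears the trifluoromethyl group. Nothing in the drawing says when each bond goes or what that costs; those are the things to test.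

The conventions come next. Unless something else is named, an energy here is an electronic energy at B3LYP-D3(BJ)/def2-SVP in the gas phase, and a barrier is counted from the minimum at the reactant end of the path. Bond orders are Wiberg bond orders in the IAO basis and charges are IAO charges. Take C7-C8 and C9-O4 on the climb: what lengths do they have there, and what bond orders? At 27% of the stretch of the path in which the bonds change the electronic energy at B3LYP-D3(BJ)/def2-SVP in the gas phase is 12.8 kcal/mol above the minimum at the reactant end of the path, with C7-C8 at 1.67 Å (bond order 0.76), C9-O4 at 1.86 Å (0.54). Where, then, is the saddle point of this path? The transition state lies at 34% of the stretch of the path in which the bonds change. And how high is it? The calculation gives a barrier in electronic energy above the minimum at the reactant end of the path at B3LYP-D3(BJ)/def2-SVP in the gas phase that comes to 13.4 kcal/mol. Beside it stands a barrier in electronic energy above the minimum at the reactant end of the path at ωB97M-V/def2-TZVP//B3LYP-D3(BJ)/def2-SVP in the gas phase that comes to 17.7 kcal/mol.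

How far have C7-C8 and C9-O4 come at that saddle point? The two breaking bonds have made 37% of their change in bond order at the transition state, on average: by that measure (under 40% early, over 60% late) it is early; where it lies on the way, in per cent of the stretch, is another measure. Do C7-C8 and C9-O4 go together, or one after the other? Along the path C7-C8 lags behind C9-O4. How far apart are they on the stretch? C9-O4 reaches half of its change at 34% of the stretch of the path in which the bonds change, and C7-C8 reaches half of its change at 54% of that stretch.

What is left of C7-C8 and C9-O4 on the far side of the saddle? At 97% of the stretch of the path in which the bonds change the electronic energy at B3LYP-D3(BJ)/def2-SVP in the gas phase is 22.8 kcal/mol below the minimum at the reactant end of the path, with C7-C8 at 2.37 Å (bond order 0.09), C9-O4 at 2.43 Å (0.02). At 97% of that stretch the path is not yet at its end: the energy there lies 27.3 kcal/mol above the minimum at the product end of the path. The step has a reaction energy of -50.1 kcal/mol in electronic energy between the minima at the two ends of the path at B3LYP-D3(BJ)/def2-SVP in the gas phase.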